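Trust the drawing before anything else, and ask what sits on the reacting atoms. Here it is: `c1coc(C[S:4][O:2][CH2:5][C:1]#[CH:8])n1>>c1coc(C[S@:4]([CH:8]=[C:1]=[CH2:5])=[O:2])n1`. S4 bears a methylene group that leads to the oxazole ring, and S4 is also joined to O2. O2 is joined to the methylene carbon C5. C5 carries C1, and C1 is triple-bonded to the terminal carbon C8, which holds one hydrogen. On the right of the arrow, O2 is still on S4, and S4 now holds C8, the end of the allene.

As drawn, from left to right, this step is a [2,3]-sigmatropic rearrangement of a propargylic sulfenate to an allenyl sulfoxide.

As drawn, C8-S4 forms and C5-O2 breaks, while C1-C5 and O2-S4 rise to double bonds and C1-C8 drops from a triple to a double bond. The reacting atoms S4, O2, C5, C1 and C8 make up a ring of five atoms at the transition state.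

What should one make of this from the structures alone? The forecaster reasoned that the atoms would reorganise through one cyclic transition state, with no intermediate on the way. The forecaster argued that bond breaking and bond forming should be coupled, with neither bond leading. It judged that a weak sulfur-oxygen single bond and a weak carbon-oxygen bond would be traded for the very stable sulfoxide bond. The forecaster concluded that the step should release energy and that its transition state should therefore come early. It expected a facile rearrangement and named a figure for the barrier.

Now to the calculation, and the terms come ahead of the numbers. The level is B3LYP-D3(BJ)/def2-SVP in the gas phase and the energies are given in electronic energy, unless something else is named; a barrier is counted from the minimum at the reactant end of the path. By bond order is meant the Wiberg bond order in the IAO basis, by charge the IAO charge.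

How far is C8 from S4, and how long is C5-O2, at the low end of the stretch? At 3% of the stretch of the path in which the bonds change the electronic energy at B3LYP-D3(BJ)/def2-SVP in the gas phase is 8.7 kcal/mol above the minimum at the reactant end of the path, with C8-S4 at 2.85 Å (bond order 0.05), C5-O2 at 1.48 Å (0.88).

Where along that stretch does the saddle point lie? The transition state comes at 43% of the stretch of the path in which the bonds change.

And what do C8-S4 and C5-O2 look like at that spot? At 43% of the stretch of the path in which the bonds change the electronic energy at B3LYP-D3(BJ)/def2-SVP in the gas phase is 21.0 kcal/mol above the minimum at the reactant end of the path, with C8-S4 at 2.31 Å (bond order 0.40), C5-O2 at 1.94 Å (0.44).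

On the place of the saddle point, the blind forecast that the transition state would be early does not hold: judged by how far the bond changes have come at the transition state, 51% on average (under 40% early, over 60% late), the transition state is central; the per cent of the stretch says where it lies on the way, which is another measure.

How high is it? The calculation gives a barrier of 22.2 kcal/mol in electronic energy above the minimum at the reactant end of the path at ωB97M-V/def2-TZVP//B3LYP-D3(BJ)/def2-SVP in the gas phase. Beside it stands a barrier of 21.0 kcal/mol in electronic energy above the minimum at the reactant end of the path at B3LYP-D3(BJ)/def2-SVP in the gas phase. The blind forecast of 16.0 kcal/mol for the barrier in electronic energy above the minimum at the reactant end of the path at B3LYP-D3(BJ)/def2-SVP in the gas phase was 5.0 kcal/mol too low.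

Does C8-S4 keep pace with C5-O2? C8-S4 reaches half of its change at 45% of the stretch of the path in which the bonds change, and C5-O2 reaches half of its change at 41% of that stretch. As for the sequence of the two bonds, the blind forecast that the two bonds would change together along the path is left without a verdict here.

How many stages does the path have? The forecast that the path would run in one stage holds: the path has a single stage.

What remains of C5-O2, and how short is C8-S4, at the other end of the stretch? At 97% of the stretch of the path in which the bonds change the electronic energy at B3LYP-D3(BJ)/def2-SVP in the gas phase is 9.7 kcal/mol above the minimum at the reactant end of the path, with C8-S4 at 1.88 Å (bond order 0.77), C5-O2 at 2.80 Å (0.04).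

The point at 97% of that stretch is not the path's end: its energy stands 6.0 kcal/mol above the minimum at the product end of the path. The step has a 3.7 kcal/mol reaction energy in electronic energy between the minima at the two ends of the path at B3LYP-D3(BJ)/def2-SVP in the gas phase. The def2-SVP basis is too small for the bonds of oxidised sulfur. B3LYP-D3(BJ)/def2-SVP puts this step's reaction energy too high: on the same geometries ωB97M-V/def2-TZVP gives -4.0 kcal/mol. In electronic energy the step is therefore downhill, not uphill.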